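Draw the two partners and look at what sits on each reacting atom. The dipole `COC(=O)[N-:3][N+:5](C)=[CH2:8]` has the ester group on N3, a methyl on the middle nitrogen N5 and two hydrogens on C8. The alkene `C/[CH:2]=[CH:9]/[N+](=O)[O-]` has a nitro group on C9 and a methyl on C2, with one hydrogen on each of these carbons. Its counterpart `C/[CH:9]=[CH:2]/C` has the same skeleton with a methyl on C9 in place of the nitro group. The nitro member runs `COC(=O)[N-:3][N+:5](C)=[CH2:8].C/[CH:2]=[CH:9]/[N+](=O)[O-]>>COC(=O)[N:3]1[N:5](C)[CH2:8][C@@H:9]([N+](=O)[O-])[C@@H:2]1C`: C8-C9 forms, N3-C2 forms and a ring closes. The methyl member makes the same two bonds. The group that differs sits directly on C9, an atom that takes on a new bond, while C2 carries the same methyl in both members.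

From these drawings one would expect this dipole to respond most strongly to an alkene with a good acceptor on it. The forecaster reasoned that the plain alkene with its two methyls should give a pairing with little polarization and a high barrier. The forecaster thought that the nitro group should strongly lower the empty orbital of the alkene and pull charge out of the dipole. It reasoned that the nitro group should bring no penalty in size to offset that gain. The forecaster expected the nitro member to have the lower barrier, and it guessed a definite gap between the two.

The level is ωB97M-V/def2-TZVP//B3LYP-D3(BJ)/def2-SVP in the gas phase, the energies are given in electronic energy and a barrier is counted from the separated molecules, unless something else is named. Where a member can go endo or exo, its exo transition state is the one taken; the endo paths are not compared here. The blind forecast that the nitro member would have the lower barrier holds: the barrier in electronic energy above the separated molecules at ωB97M-V/def2-TZVP//B3LYP-D3(BJ)/def2-SVP in the gas phase for the methyl member, 8.5 kcal/mol, is higher than that for the nitro member, 0.6 kcal/mol. As for the size of the gap, the blind forecast of 8.0 kcal/mol for the gap by which the nitro member would lie below the other, both barriers taken in electronic energy above the separated molecules at ωB97M-V/def2-TZVP//B3LYP-D3(BJ)/def2-SVP in the gas phase, came out 0.1 kcal/mol too large, which counts as a hit. With the group on C9 as the one change between them, the barrier in electronic energy above the separated molecules at ωB97M-V/def2-TZVP//B3LYP-D3(BJ)/def2-SVP in the gas phase of the nitro member lies 7.9 kcal/mol below that of the methyl member.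

Now to the two transition states, one bond at a time. The group in question stands on C9. The bond to open with is the one that reaches that carbon from C8. C8-C9 at the transition state of the nitro member, 2.42 Å, is longer than that bond at the transition state of the methyl member, 2.24 Å. At the other alkene carbon, C2, both members carry the same methyl. The bond reaching it comes from N3. N3-C2 at the transition state of the nitro member, 2.10 Å, is shorter than that bond at the transition state of the methyl member, 2.31 Å.

The bond orders are of Wiberg's kind, in the IAO basis, at B3LYP-D3(BJ)/def2-SVP. On the question of progress, the mean share of their change in bond order that the two forming bonds have made at the transition state of the methyl member, 30%, and that at the transition state of the nitro member, 31%, are about the same. The transition state is early in both members. On how evenly the work is shared, the synchronicity at the transition state of the nitro member, 0.80, is smaller than that at the transition state of the methyl member, 0.87. Each member ends at its ring, and the reaction energy in electronic energy between the separate, relaxed molecules of the two sides at ωB97M-V/def2-TZVP//B3LYP-D3(BJ)/def2-SVP in the gas phase for the methyl member, -52.2 kcal/mol, and that for the nitro member, -52.2 kcal/mol, are about the same.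

And how does the length of the bond at C9 go with the barrier in this pair?

In this pair the lower barrier in electronic energy above the separated molecules at ωB97M-V/def2-TZVP//B3LYP-D3(BJ)/def2-SVP in the gas phase goes with the longer C8-C9 distance at the transition state.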